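On the board stands `COC(=O)Oc1ccc(/[C:8](=[N:1]\C)[N:7]=[N+:2]=[N-:5])cc1>>COC(=O)Oc1ccc(-[c:8]2[n:1](C)[n:5][n:2][n:7]2)cc1`, and we begin with what the reacting atoms carry. C8 bears a benzene ring, and the para position of that ring carries a methyl carbonate group. N1 is doubly bonded to C8 and bears a methyl group. N7, also bonded to C8, starts the azide chain, which runs through N2 to N5 at its end. As drawn, N2 has the formal positive charge and N5 the formal negative charge.

Now we look across to the right-hand side. N1-N5 is the new bond, and it closes the ring. C8-N7 gains double-bond character, and N1-C8 and N2-N7 each drop to a single bond. The product holds a ring of five atoms, one carbon and four nitrogens, and the methyl group stands on one of those ring nitrogens.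

As drawn, from left to right, this step is an azide-tetrazole ring closure.

We have the saddle point and the minima on both sides optimised at B3LYP-D3(BJ)/def2-SVP, in the gas phase, and we keep those structures. Every other level here is a single point on them. How much does the barrier of this one saddle point differ from level to level? And how much does the reaction energy differ? Unless something else is named, an energy here is an electronic energy at B3LYP-D3(BJ)/def2-SVP in the gas phase, and a barrier is counted from the reactant at its lowest located minimum.

We begin with the dispersion term. At B3LYP-D3(BJ)/def2-SVP, in electronic energy, the D3(BJ) dispersion term moves the barrier, counted from the reactant at its lowest located minimum, by 0.5 kcal/mol, which counts as about the same. Now we take B3LYP/6-31G(d) on the same structures. In electronic energy in the gas phase, the change from B3LYP-D3(BJ)/def2-SVP to B3LYP/6-31G(d)//B3LYP-D3(BJ)/def2-SVP moves the barrier, counted from the reactant at its lowest located minimum, by 0.9 kcal/mol, which counts as about the same. The third level on our board is ωB97M-V/def2-TZVP. In electronic energy in the gas phase, the change from B3LYP-D3(BJ)/def2-SVP to ωB97M-V/def2-TZVP//B3LYP-D3(BJ)/def2-SVP moves the barrier, counted from the reactant at its lowest located minimum, by 1.0 kcal/mol, which counts as about the same.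

How high is the barrier itself at each of these? The row on the board opens with a barrier in electronic energy above the reactant at its lowest located minimum at B3LYP-D3(BJ)/def2-SVP in the gas phase that comes to 13.0 kcal/mol. Next to it we write a barrier in electronic energy above the reactant at its lowest located minimum at B3LYP/def2-SVP//B3LYP-D3(BJ)/def2-SVP in the gas phase that comes to 13.5 kcal/mol. Then comes a barrier in electronic energy above the reactant at its lowest located minimum at B3LYP/6-31G(d)//B3LYP-D3(BJ)/def2-SVP in the gas phase that comes to 12.1 kcal/mol. The row closes with a barrier in electronic energy above the reactant at its lowest located minimum at ωB97M-V/def2-TZVP//B3LYP-D3(BJ)/def2-SVP in the gas phase that comes to 13.9 kcal/mol.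

Now we turn to the two ends of the step, and we start a second row in the same order of levels. It opens with a reaction energy in electronic energy between the separate, relaxed molecules of the two sides at B3LYP-D3(BJ)/def2-SVP in the gas phase that comes to -18.1 kcal/mol. Beside it stands a reaction energy in electronic energy between the separate, relaxed molecules of the two sides at B3LYP/def2-SVP//B3LYP-D3(BJ)/def2-SVP in the gas phase that comes to -17.9 kcal/mol. Then we write a reaction energy in electronic energy between the separate, relaxed molecules of the two sides at B3LYP/6-31G(d)//B3LYP-D3(BJ)/def2-SVP in the gas phase that comes to -20.5 kcal/mol. This row closes with a reaction energy in electronic energy between the separate, relaxed molecules of the two sides at ωB97M-V/def2-TZVP//B3LYP-D3(BJ)/def2-SVP in the gas phase that comes to -23.2 kcal/mol.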